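In the step `CC(=O)OC[C:8](/[CH:6]=[CH:4]/COC[CH:9]=[CH2:5])=[CH2:7]>>CC(=O)OC[C:8]1=[CH:6][C@H:4]2COC[C@H:9]2[CH2:5][CH2:7]1`, C8 carries an acetoxymethyl group and a terminal methylene, C7. C8 is bonded to C6, and C6 is double-bonded to C4. From C4 a chain of methylene, ether oxygen and methylene runs to C9, which is double-bonded to the terminal carbon C5.

As drawn, from left to right, this step is an intramolecular Diels-Alder reaction.

Two bonds form, C4-C9 and C7-C5. C6-C8 rises to a double bond, while C4-C6, C8-C7 and C9-C5 each drop to a single bond. The product holds a six-membered carbon ring fused to a five-membered ring that contains the ether oxygen.

From the structures one would expect slight electronic bias. The acetoxymethyl group should be a remote and weak influence behind its methylene, and the terminal alkene would bring no activation. The barrier should resemble that of a plain diene with a plain alkene. The forecaster reasoned that the tether would lower it somewhat by removing translational cost. Bringing the trans double bond into an s-cis diene and bending the tether around the oxygen should raise it slightly. The forecaster reasoned that changing two pi bonds into two sigma bonds would release a great deal of energy. The fused five-membered ring was expected to add a small cost, leaving the step somewhat short of a free bimolecular reaction.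

The level is ωB97M-V/def2-TZVP//B3LYP-D3(BJ)/def2-SVP in the gas phase and the energies are given in electronic energy, unless something else is named; a barrier is counted from the reactant at its lowest located minimum. For this saddle point the calculation finds a barrier in electronic energy above the reactant at its lowest located minimum at ωB97M-V/def2-TZVP//B3LYP-D3(BJ)/def2-SVP in the gas phase that comes to 23.0 kcal/mol. The blind forecast of 27.0 kcal/mol for the barrier in electronic energy above the reactant at its lowest located minimum at ωB97M-V/def2-TZVP//B3LYP-D3(BJ)/def2-SVP in the gas phase was 4.0 kcal/mol too high.

This figure belongs to one choice of method among several applied to the same structures. Side by side, keeping the structures of the saddle point and of the minima on both sides as B3LYP-D3(BJ)/def2-SVP gave them, the barrier in electronic energy above the reactant at its lowest located minimum in the gas phase is 18.0 kcal/mol at B3LYP-D3(BJ)/def2-SVP, 21.0 kcal/mol at M06-2X/6-311+G(d,p), 19.4 kcal/mol at M06-2X/6-31G(d), 24.4 kcal/mol at ωB97X-D/def2-TZVP and 23.0 kcal/mol at ωB97M-V/def2-TZVP. Three shifts can be stated on their own. Set against B3LYP-D3(BJ)/def2-SVP, M06-2X/6-31G(d)//B3LYP-D3(BJ)/def2-SVP raises the barrier, counted from the reactant at its lowest located minimum, by 1.4 kcal/mol, both in electronic energy in the gas phase. Next, set against B3LYP-D3(BJ)/def2-SVP, M06-2X/6-311+G(d,p)//B3LYP-D3(BJ)/def2-SVP raises the barrier, counted from the reactant at its lowest located minimum, by 3.0 kcal/mol, both in electronic energy in the gas phase. The third comparison runs the same way: set against B3LYP-D3(BJ)/def2-SVP, ωB97X-D/def2-TZVP//B3LYP-D3(BJ)/def2-SVP raises the barrier, counted from the reactant at its lowest located minimum, by 6.4 kcal/mol, both in electronic energy in the gas phase.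

Solvent comes last. Going from the gas phase to a conductor-like polarizable continuum model of acetonitrile at B3LYP-D3(BJ)/def2-SVP, in electronic energy, moves the barrier, counted from the reactant at its lowest located minimum, by 0.5 kcal/mol, which counts as about the same. The second model of that solvent adds a further entry: going from the gas phase to the SMD (solvation model based on density) continuum model of acetonitrile at B3LYP-D3(BJ)/def2-SVP, in electronic energy, moves the barrier, counted from the reactant at its lowest located minimum, by 0.1 kcal/mol, which counts as about the same. For the other solvent, going from the gas phase to a conductor-like polarizable continuum model of toluene at B3LYP-D3(BJ)/def2-SVP, in electronic energy, moves the barrier, counted from the reactant at its lowest located minimum, by 0.3 kcal/mol, which counts as about the same. Its second model completes the set: going from the gas phase to the SMD (solvation model based on density) continuum model of toluene at B3LYP-D3(BJ)/def2-SVP, in electronic energy, moves the barrier, counted from the reactant at its lowest located minimum, by 0.3 kcal/mol, which counts as about the same.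

The step leads to the bicyclic product. The path ends with a -43.8 kcal/mol reaction energy in electronic energy between the minima at the two ends of the path at ωB97M-V/def2-TZVP//B3LYP-D3(BJ)/def2-SVP in the gas phase. The geometry's own method has a -40.7 kcal/mol reaction energy in electronic energy between the minima at the two ends of the path at B3LYP-D3(BJ)/def2-SVP in the gas phase. The two sides taken apart show a -41.9 kcal/mol reaction energy in electronic energy between the separate, relaxed molecules of the two sides at ωB97M-V/def2-TZVP//B3LYP-D3(BJ)/def2-SVP in the gas phase. The blind forecast of -38.0 kcal/mol for the reaction energy in electronic energy between the separate, relaxed molecules of the two sides at ωB97M-V/def2-TZVP//B3LYP-D3(BJ)/def2-SVP in the gas phase was 3.9 kcal/mol too high.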